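Student: If a paper quotes one barrier for this cycloaddition, how does that number differ from one level of theory to the next?

Tutor: Let us look at the molecules before any energy. The diene `C1CC1/[CH:1]=[CH:3]/[CH:9]=[CH2:7]` carries a cyclopropyl ring on C1, while C7 at the other end is a plain methylene carbon. C3 and C9 are the inner carbons, each with one hydrogen. The partner `C[N:5]=[O:4]` is small: N5 bears a methyl group and is doubly bonded to O4, which bears nothing else. In the product `C[N:5]1[CH2:7][CH:9]=[CH:3][C@@H:1](C2CC2)[O:4]1` the nitrogen is attached to the methylene end and the oxygen to the carbon with the cyclopropyl group. Two new bonds are needed: C7-N5 forms and C1-O4 forms. Within the diene, C7-C9 drops to a single bond, C3-C1 drops to a single bond, and C9-C3 rises to a double bond. N5-O4 drops to a single bond as well. At the saddle point the reacting atoms form a ring of six, and the arrangement located is the exo one.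

The saddle point and the minima on both sides were optimised at B3LYP-D3(BJ)/def2-SVP. Every other level is a single point on those geometries. A word on bookkeeping: what follows is electronic energy at B3LYP-D3(BJ)/def2-SVP in the gas phase wherever nothing else is named, with each barrier counted from the separated molecules.

How high is the climb at each level, and what does each level give for the reaction energy? By how much does each of the other levels differ from the geometry's own?

The barriers come before the rest: on the geometries optimised at B3LYP-D3(BJ)/def2-SVP, the saddle point's and those of the minima on both sides, the barrier in electronic energy above the separated molecules in the gas phase comes to 9.5 kcal/mol at B3LYP-D3(BJ)/def2-SVP, 13.8 kcal/mol at B3LYP-D3(BJ)/def2-TZVP, 19.5 kcal/mol at M06-2X/def2-TZVP, 9.0 kcal/mol at PBE0-D3(BJ)/def2-SVP and 12.3 kcal/mol at PBE0-D3(BJ)/def2-TZVP.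

Now the energy of the whole reaction. The geometry's own level yields a reaction energy in electronic energy between the separate, relaxed molecules of the two sides at B3LYP-D3(BJ)/def2-SVP in the gas phase that comes to -35.0 kcal/mol. Next stands a reaction energy in electronic energy between the separate, relaxed molecules of the two sides at B3LYP-D3(BJ)/def2-TZVP//B3LYP-D3(BJ)/def2-SVP in the gas phase that comes to -27.2 kcal/mol. Then we have a reaction energy in electronic energy between the separate, relaxed molecules of the two sides at M06-2X/def2-TZVP//B3LYP-D3(BJ)/def2-SVP in the gas phase that comes to -35.7 kcal/mol. The fourth entry is a reaction energy in electronic energy between the separate, relaxed molecules of the two sides at PBE0-D3(BJ)/def2-SVP//B3LYP-D3(BJ)/def2-SVP in the gas phase that comes to -42.5 kcal/mol, and the fifth is a reaction energy in electronic energy between the separate, relaxed molecules of the two sides at PBE0-D3(BJ)/def2-TZVP//B3LYP-D3(BJ)/def2-SVP in the gas phase that comes to -36.2 kcal/mol.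

Now the shifts of the barrier, in the same order of levels. Set against B3LYP-D3(BJ)/def2-SVP, B3LYP-D3(BJ)/def2-TZVP//B3LYP-D3(BJ)/def2-SVP raises the barrier, counted from the separated molecules, by 4.2 kcal/mol, both in electronic energy in the gas phase. Set against B3LYP-D3(BJ)/def2-SVP, M06-2X/def2-TZVP//B3LYP-D3(BJ)/def2-SVP raises the barrier, counted from the separated molecules, by 10.0 kcal/mol, both in electronic energy in the gas phase. Set against B3LYP-D3(BJ)/def2-SVP, PBE0-D3(BJ)/def2-SVP//B3LYP-D3(BJ)/def2-SVP moves the barrier, counted from the separated molecules, by 0.5 kcal/mol, which counts as about the same, both in electronic energy in the gas phase. Set against B3LYP-D3(BJ)/def2-SVP, PBE0-D3(BJ)/def2-TZVP//B3LYP-D3(BJ)/def2-SVP raises the barrier, counted from the separated molecules, by 2.8 kcal/mol, both in electronic energy in the gas phase.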